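Which bonds have to be made and broken in `c1ccc(/[CH:1]=[CH:9]/[CH2:3][N:4]=[N+:8]=[N-:5])nc1>>c1ccc([C@@H:1]([N:5]=[N+:8]=[N-:4])[CH:9]=[CH2:3])nc1`? N5-C1 forms and N4-C3 breaks. The step drawn here, read from left to right, is a [3,3]-sigmatropic shift of an allylic azide (Winstein rearrangement).

Start with what you have on the left. The reactant is a chain of three carbons with a pyridine ring at one end and an azide at the other. C3 is a methylene carbon, bonded to C9 and to N4. C9 and C1 are joined by a trans double bond, each carries one hydrogen, and C1 also carries the six-membered ring, attached through the ring carbon next to the ring nitrogen. What about the azide? It is a row of three nitrogens: N4 is the one on carbon, N8 is the middle atom with a formal plus charge, and N5 is the end atom with a formal minus charge.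

Where does the carbon-carbon double bond go? C9-C1 drops to a single bond and C3-C9 rises to a double bond. And the two nitrogen-nitrogen bonds? You see N5-N8 and N8-N4 drawn as double bonds on both sides of the arrow.

What is new on the right? C1 now bears four different groups, namely hydrogen, the ring, C9 and N5, and the product is drawn with one configuration at that carbon. C3 has become the methylene end of a vinyl group. N5 is now the nitrogen on carbon, and the formal minus charge stands on N4.

Geometries from B3LYP-D3(BJ)/def2-SVP; on them electronic energies in the gas phase, barriers from the reactant at its lowest located minimum. 25.4 kcal/mol at B3LYP-D3(BJ)/def2-SVP, 27.9 kcal/mol at ωB97M-V/def2-TZVP: this step's barrier moves by +2.5 kcal/mol between the two. That move has a median of +2.6 kcal/mol in its class (46 steps computed alike) and runs from +2.3 kcal/mol to +3.3 kcal/mol in eight of ten: this step lies inside that span. A next step of this class computed alike: its barrier at B3LYP-D3(BJ)/def2-SVP plus the class's median, give or take 0.7 kcal/mol, is what to expect at ωB97M-V/def2-TZVP: it held in eight of ten or more of these steps. On this step itself 25.4 kcal/mol with the median added gives 28.0 kcal/mol, 0.1 kcal/mol from the 27.9 kcal/mol at ωB97M-V/def2-TZVP: within that allowance; with nothing added the two barriers lie 2.5 kcal/mol apart; this step is one of the 46 steps counted.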